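Which bonds change in this step, what stands on each side of it, and what does the calculation give for it?

As drawn, in `O=[C:1]1[CH2:4][C@:3](C2CCCC2)(C(F)(F)F)[O:5]1>>O=[C:1]=[O:5].FC(F)(F)[C:3](C1CCCC1)=[CH2:4]`, C3 bears a trifluoromethyl group and a cyclopentyl group beside its ring bonds to O5 and C4, C4 is a methylene carbon between C3 and C1, and C1 carries a doubly bonded oxygen beside its single bond to O5. As drawn, from left to right, this step is a loss of carbon dioxide from a beta-lactone ([2+2] cycloreversion to an alkene).

The reactant `O=[C:1]1[CH2:4][C@:3](C2CCCC2)(C(F)(F)F)[O:5]1` holds a four-membered ring of three carbons and one oxygen. C3 is drawn with a defined configuration and bears no hydrogen, while C4 bears two hydrogens. One product, `O=[C:1]=[O:5]`, is carbon dioxide, made up of C1, O5 and the oxygen already doubly bonded to C1. The other product, `[CH2:4]=[C:3](C1CCCC1)C(F)(F)F`, is an alkene in which C3 bears the trifluoromethyl and cyclopentyl groups and C4 is a methylene end. C3 has three neighbours in this alkene and is drawn with no configuration. Two bonds break: C4-C1 and C3-O5. No bond joins two atoms that are unbonded in the reactant. C4-C3 rises to a double bond, and O5-C1 rises to a double bond.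

Each reaction energy is taken between the separate, relaxed molecules of the two sides; electronic energies in the gas phase are used throughout; the geometries come from B3LYP-D3(BJ)/def2-SVP and stay the same at both levels. From B3LYP-D3(BJ)/def2-SVP to ωB97M-V/def2-TZVP this step's reaction energy goes from -7.9 kcal/mol to -7.4 kcal/mol: the reaction energy shifts by +0.5 kcal/mol. In this class, with 172 steps counted, the shift has a median of +1.2 kcal/mol, eight of ten from +0.3 kcal/mol to +1.7 kcal/mol; this step, one of those counted, lies inside that span. On a further step of the class, add 1.2 kcal/mol to the value at B3LYP-D3(BJ)/def2-SVP, and the result estimates that step's reaction energy at ωB97M-V/def2-TZVP, usually to within 0.9 kcal/mol, that span's farthest reach from its median; such a margin covers the move from one level to the other and says nothing of the error left at the second. Worked on this step, -7.9 kcal/mol plus 1.2 kcal/mol makes -6.7 kcal/mol, where ωB97M-V/def2-TZVP gives -7.4 kcal/mol, 0.7 kcal/mol away, inside the margin.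

How often such an estimate holds was counted on some computed cases of the class; for further cases it may hold less often.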